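The question is how high the barrier of this step lies, how long the changing bonds are at the transition state, and what kind of transition state it is. The forecaster could see the structures and the bonds that change; it could see no number from the calculation.

The step as drawn is `FC(F)[CH2:7][OH:4].Brc1ccc(C[CH:3]=[O:2])cc1>>FC(F)[CH:7]=[O:4].Brc1ccc(C[CH2:3][OH:2])cc1`. As drawn, from left to right, this step is an uncatalysed transfer of two hydrogens from an alcohol to a carbonyl group. Partner A is `[OH:4][CH2:7]C(F)F`, which bears O4, H7, C7 and H4, and partner B is `[O:2]=[CH:3]Cc1ccc(Br)cc1`, which bears O2 and C3.

The drawing settles the bookkeeping. H7-C3 and H4-O2 form, while H7-C7 and O4-H4 break. C7 bears H7 and O4 bears H4, so both hydrogens leave neighbouring atoms of partner A. They arrive at neighbouring atoms of partner B, C3 and O2. C7-O4 rises to a double bond and C3-O2 drops to a single bond. C7 carries a difluoromethyl group. C3 carries a methylene group, and that group carries the bromophenyl ring.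

The forecaster reasoned that the fluorines would make the hydrogen on C7 a poor hydride donor. It also reasoned that they would destabilize the aldehyde formed there. The forecaster judged the acceptor at C3 to be plain, so the step should be clearly uphill. The forecaster expected a relay of this kind with no catalyst to be demanding, and it thought the fluorine penalty would add to that. Since the step should be uphill, the transition state should be late. The forecaster expected the hydride to have come a good way toward C3, with H7-C7 stretched past its normal length. The proton should move more easily between two oxygens, and it should be close to settled on O2.

The lengths of the changing bonds come next. Against an H4-O2 distance of 0.97 Å at the product end of the path, the optimised structure has an H4-O2 distance of 1.16 Å at the transition state. The forecast of 1.10 Å for H4-O2 came out 0.06 Å too short, which counts as a hit. On the side of H7, the calculation has an H7-C7 distance of 1.11 Å at the reactant end of the path and then an H7-C7 distance of 1.34 Å at the transition state. For this bond, the forecast of 1.45 Å for H7-C7 came out 0.11 Å too long. The two other changing bonds stand at an H7-C3 distance of 1.35 Å and an O4-H4 distance of 1.22 Å.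

The character of the transition state is the next matter. Bond orders are Wiberg bond orders in the IAO basis and charges are IAO charges, at B3LYP-D3(BJ)/def2-SVP. The bond order of H7-C3 at the transition state, 0.46, and that of H4-O2, 0.47, are about the same, and the bond order of O4-H4 at the transition state, 0.40, is smaller than that of H7-C7, 0.46. For the two bonds of H7, H7-C3 stands at 49% of its change in bond order at the transition state and H7-C7 stands at 50% of its change in bond order. For the two bonds of H4, H4-O2 stands at 54% of its change in bond order and O4-H4 stands at 53% of its change in bond order. On average the four forming and breaking bonds stand at 52% of their change in bond order, with a synchronicity of 0.97 at the transition state. The blind forecast that the transition state would be late does not hold: this is a central transition state.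

Charge moves between the molecules as well: partner A has given up 0.18 e of charge at the transition state, and partner B has taken up 0.18 e of charge at the transition state. In partner B, the computed charges are 0.28 e on C3 at the reactant end of the path and then 0.15 e on C3 at the transition state. Its oxygen has -0.38 e on O2 at the reactant end of the path and then -0.47 e on O2 at the transition state. Among the frontier orbitals, the gap from the HOMO of partner A to the LUMO of partner B at B3LYP-D3(BJ)/def2-SVP, 7.0 eV, is smaller than the gap from the HOMO of partner B to the LUMO of partner A at B3LYP-D3(BJ)/def2-SVP, 7.5 eV.

Energy is the last question. Energies are given in electronic energy at ωB97X-D/def2-TZVP//B3LYP-D3(BJ)/def2-SVP in the gas phase and a barrier is counted from the complex of the two partners, unless something else is named. The step has a reaction energy that comes to 5.7 kcal/mol in electronic energy between the minima at the two ends of the path at ωB97X-D/def2-TZVP//B3LYP-D3(BJ)/def2-SVP in the gas phase. On the way to the transition state, the electronic distortion energy of partner A at B3LYP-D3(BJ)/def2-SVP in the gas phase, 53.6 kcal/mol, is larger than that of partner B, 15.9 kcal/mol. Against this stands an electronic interaction energy of -47.7 kcal/mol between the two distorted partners at the transition state at B3LYP-D3(BJ)/def2-SVP in the gas phase. The 53.6 kcal/mol of electronic energy to distort partner A, the 15.9 kcal/mol of electronic energy to distort partner B and the electronic interaction energy of -47.7 kcal/mol between them add up to the barrier of 21.8 kcal/mol in electronic energy above the separated molecules at B3LYP-D3(BJ)/def2-SVP in the gas phase. The climb from the complex comes out as a 37.2 kcal/mol barrier in electronic energy above the complex of the two partners at ωB97X-D/def2-TZVP//B3LYP-D3(BJ)/def2-SVP in the gas phase. The blind forecast of 36.0 kcal/mol for the barrier in electronic energy above the complex of the two partners at ωB97X-D/def2-TZVP//B3LYP-D3(BJ)/def2-SVP in the gas phase came out 1.2 kcal/mol too low, which counts as a hit.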